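A: Start with what the forecaster could see: the structures, the bonds that change, the level and the medium. It could see no number of the calculation. The step as drawn is `N#Cc1cccc(/[CH:6]=[CH:9]/[CH2:5][B:7](F)F)c1>>N#Cc1cccc([C@H:6]([CH:9]=[CH2:5])[B:7](F)F)c1`.

B: What kind of step is that?

A: As drawn, from left to right, this step is a 1,3-borotropic shift of an allylboron compound.

B: Read the drawing for me, atom by atom.

A: B7 bears two fluorines and sits on C5, the methylene end of the chain. C6 carries the aryl ring with its cyano group in the meta position, and C6-C9 is drawn double. B7-C6 forms and B7-C5 breaks. C5-C9 rises to a double bond and C9-C6 drops to a single bond.

B: What did the forecaster make of the fluorines?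

A: The forecaster reasoned that both fluorines give lone-pair density to the empty orbital on boron. That should make boron a weaker Lewis acid and should weaken its bridging over the chain. The barrier was therefore expected to stand above that of a boron with two alkyl groups.

B: And the aryl ring on C6?

A: It should work the other way. The forecaster judged the ring electron-poor. It reasoned that such a ring would stabilise the negative charge building at C6. The barrier was expected to come back down somewhat.

B: What shape did it give the transition state?

A: The forecaster pictured boron bridging C5 and C6, with both distances stretched beyond a normal single bond. It reasoned that the reactant enjoys conjugation between the ring and the double bond. The product should give that up and lie slightly uphill. The forecaster judged that the symmetry of the shift would keep the transition state central.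

B: And the two boron distances?

A: Boron should sit roughly equidistant from the two carbons. The forming bond B7-C6 should be only a little longer than the breaking bond B7-C5. The forecaster concluded with one value for the barrier and one for each of these bonds.

B: Now the calculation. How high is the climb, and from where is it counted?

A: Here the level is B3LYP-D3(BJ)/def2-TZVP//B3LYP-D3(BJ)/def2-SVP in the gas phase, energies are told in electronic energy and a barrier is measured from the reactant at its lowest located minimum, save where something else is named.

B: Does a continuum medium move the climb?

A: In the computed energies, going from the gas phase to a conductor-like polarizable continuum model of acetonitrile at B3LYP-D3(BJ)/def2-SVP, in electronic energy, lowers the barrier, counted from the reactant at its lowest located minimum, by 1.7 kcal/mol. By the same count, going from the gas phase to a conductor-like polarizable continuum model of toluene at B3LYP-D3(BJ)/def2-SVP, in electronic energy, moves the barrier, counted from the reactant at its lowest located minimum, by 0.9 kcal/mol: the two values count as about the same.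

B: And across the methods, in the gas phase?

A: In the calculation, level after level on the same structures (the saddle point and the minima on both sides, from B3LYP-D3(BJ)/def2-SVP), the barrier in electronic energy above the reactant at its lowest located minimum in the gas phase reads 33.0 kcal/mol at B3LYP-D3(BJ)/def2-SVP, 33.9 kcal/mol at B3LYP-D3(BJ)/6-31G(d), 29.6 kcal/mol at M06-2X/6-311+G(d,p), 28.2 kcal/mol at PBE0-D3(BJ)/def2-SVP and 36.0 kcal/mol at B3LYP-D3(BJ)/def2-TZVP. The blind forecast of 21.0 kcal/mol for the barrier in electronic energy above the reactant at its lowest located minimum at B3LYP-D3(BJ)/def2-TZVP//B3LYP-D3(BJ)/def2-SVP in the gas phase was 15.0 kcal/mol too low.

B: What separates the two ends of the step?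

A: Between them stands a reaction energy that comes to 7.0 kcal/mol in electronic energy between the reactant and the product, each at its lowest located minimum at B3LYP-D3(BJ)/def2-TZVP//B3LYP-D3(BJ)/def2-SVP in the gas phase.

B: Turn to the geometry. Take the breaking bond.

A: The optimised structures have B7-C5 measuring 1.57 Å at the reactant end of the path and B7-C5 measuring 1.87 Å at the transition state. The forecast of 2.05 Å for B7-C5 was 0.18 Å too long.

B: And the forming bond?

A: Computed geometry gives B7-C6 measuring 1.58 Å at the product end of the path and B7-C6 measuring 1.82 Å at the transition state. The forecast of 2.12 Å for B7-C6 was 0.30 Å too long. B7-C5 at the transition state, 1.87 Å, is longer than B7-C6, 1.82 Å.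

B: What do the electrons say at that point?

A: Bond orders are Wiberg bond orders in the IAO basis and charges are IAO charges, at B3LYP-D3(BJ)/def2-SVP. The boron bonds carry a B7-C6 bond order of 0.52 at the transition state and a B7-C5 bond order of 0.50. The allyl chain carries a C5-C9 bond order of 1.32 and a C9-C6 bond order of 1.21.

B: And the charges, for boron and the carbon it starts on?

A: The calculation places B7 with a charge of 0.74 e at the reactant end of the path and B7 with a charge of 0.67 e at the transition state. Next to these stand C5 with a charge of -0.44 e at the reactant end of the path and C5 with a charge of -0.35 e at the transition state.

B: How does the path run, and how far have the boron bonds come?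

A: The path runs in one stage. B7-C6 stands at 56% of its change in bond order at the transition state, and B7-C5 stands at 50% of its change in bond order. On average the two forming and breaking bonds stand at 53% of their change in bond order, with a synchronicity of 0.94 at the transition state. On the look of the transition state, the blind forecast that the transition state would be central holds: the saddle point is central.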